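What happens to the atoms in this step, `N[NH:4][C:3](=[O:6])/[CH:9]=[N:5]\O>>N[NH:4][N:5](O)[CH:9]=[C:3]=[O:6]`?

Start with the groups as drawn: N4 carries a terminal amino group and one hydrogen and sits on the carbonyl carbon C3, and next to C3 stands C9, doubly bonded to N5, which carries a hydroxyl group. This step is classed by the bonds that change in it: a nitrogen-nitrogen bond forms, a carbon-nitrogen bond breaks, a carbon-carbon single bond becomes a double bond and a carbon-nitrogen double bond becomes a single bond; the other members are steps that start from one molecule, taken from a public data set and computed anew, that share this pattern. For the class it counts which bonds change and which of them share an atom, nothing else in the molecule; no member has more than 9 non-hydrogen atoms.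

The reactant is a hydrazide with an oxime group on its carbonyl carbon, and neither structure carries a formal charge. C9 bears one hydrogen. N4 is bonded to C3, C3 to C9 and C9 to N5, so a new N4-N5 bond joins the two ends of a run of four atoms. In this step N4-N5 forms and N4-C3 breaks, C9-N5 drops to a single bond, and C3-C9 rises to a double bond. At the saddle point four of the five labelled atoms form a ring, and the other lies outside it. The product is a ketene: C3 now bears double bonds to C9 and O6 and nothing else, C9 bears its hydrogen and N5, and the three nitrogens stand in a chain, with N5 also carrying the hydroxyl group.

The two barriers are taken from the minimum at the reactant end of the path; one level serves throughout, B3LYP-D3(BJ)/def2-SVP in the gas phase, for geometries and harmonic frequencies too; in this class one molecule passes through the saddle point. At absolute zero the vibrations still hold energy, the zero-point energy; its change up to the saddle point corrects the electronic barrier. This step has an electronic barrier of 81.1 kcal/mol; with zero-point energy it stands at 78.8 kcal/mol: a correction of -2.3 kcal/mol. 56 of this class's steps give a median correction of -2.1 kcal/mol; their middle four fifths span -2.8 kcal/mol to -1.5 kcal/mol; the step told here lies inside that range. An estimate for a further step of the class: its electronic barrier with 2.1 kcal/mol taken off, give or take 0.7 kcal/mol; at least four counted steps in five bear that out. Checked on this step itself: 79.0 kcal/mol from the rule, 78.8 kcal/mol from the calculation, a distance of 0.2 kcal/mol, inside the margin.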